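In the reaction `C[C@H:3]1[S:9][CH:6]=[C:5]1Oc1ccccc1>>C/[CH:3]=[C:5](\Oc1ccccc1)[CH:6]=[S:9]`, the bond that has to be broken is S9-C3, while S9-C6 and C5-C3 have to become double bonds and C6-C5 has to become a single bond. As drawn, from left to right, this step is a four-electron ring opening of a 2H-thiete.

The reactant, `C[C@H:3]1[S:9][CH:6]=[C:5]1Oc1ccccc1`, is a four-membered ring made up of C3, S9, C6 and C5, with sulfur as its one heteroatom. The ring's double bond joins C6 and C5. C3 is a stereocentre, drawn with a defined configuration, and carries a methyl group and a hydrogen. C5 carries a phenoxy group, attached through its oxygen, and C6 carries a hydrogen. The product, `C/[CH:3]=[C:5](/[CH:6]=[S:9])Oc1ccccc1`, is an open chain that runs from the methyl group through C3, C5 and C6 to S9. S9 stands at the end of this chain as the sulfur of a thioaldehyde group, bonded to C6 alone. C3 is now an alkene carbon with one hydrogen, and the stereocentre of the reactant has no counterpart in the product. The alkene has a defined geometry as drawn: the methyl group on C3 and the phenoxy oxygen on C5 stand on the same side, and the thioaldehyde group stands on the opposite side.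

A reaction energy is the difference between the reactant and the product, each at its lowest located minimum; one set of geometries, optimised at B3LYP-D3(BJ)/def2-SVP, serves both levels; the energies are electronic, in the gas phase. This step's reaction energy reads -4.9 kcal/mol at M06-2X/def2-TZVP and -3.7 kcal/mol at ωB97M-V/def2-TZVP, a shift of +1.2 kcal/mol. For this class (106 counted steps), the shift has a median of +1.4 kcal/mol, eight of ten from +0.6 kcal/mol to +2.1 kcal/mol; among those counted, this step lies inside that span. On a further step of the class, add 1.4 kcal/mol to the value at M06-2X/def2-TZVP, and the result estimates that step's reaction energy at ωB97M-V/def2-TZVP; 0.8 kcal/mol is the margin (how far that span reaches from its median); it is the shift's spread that the margin measures: how near either level comes to the true value is another matter; in this class the margin exceeds half of the median shift (0.8 kcal/mol against 1.4 kcal/mol): eight of ten counted steps shift the same way, by anything from +0.6 kcal/mol to +2.1 kcal/mol, so the rule gives the direction rather than the size. On this step: -4.9 kcal/mol plus 1.4 kcal/mol gives -3.5 kcal/mol, where ωB97M-V/def2-TZVP gives -3.7 kcal/mol, a gap of 0.2 kcal/mol, inside the margin; the rule aside, 1.2 kcal/mol separates the value at M06-2X/def2-TZVP from the value at ωB97M-V/def2-TZVP.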